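`C[C:5](C)=[O+:1][O-:7].Fc1c(F)c(F)c(CC[SH:4])c(F)c1F`

Both reactions start from the same molecule, `C[C:5](C)=[O+:1][O-:7]`, and from the same reacting end of a thiol: a sulfur S4 bearing H4, at the end of a two-carbon chain on a benzene ring. The step as drawn for the pentafluorophenyl member is `C[C:5](C)=[O+:1][O-:7].Fc1c(F)c(F)c(CC[SH:4])c(F)c1F>>C[C:5](C)([O:1][OH:7])[S:4]CCc1c(F)c(F)c(F)c(F)c1F`, and the 3,5-difluorophenyl member is written the same way with its own ring: `C[C:5](C)=[O+:1][O-:7].Fc1cc(F)cc(CC[SH:4])c1>>C[C:5](C)([O:1][OH:7])[S:4]CCc1cc(F)cc(F)c1`. In each, S4 attaches to C5 and H4 passes from S4 to O7, and C5-O1 drops to a single bond: C5-S4 and O7-H4 form, and S4-H4 breaks.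

Only the ring differs. The 3,5-difluorophenyl member carries fluorine on two ring carbons, with hydrogen on the three others that are free of the chain; the pentafluorophenyl member carries fluorine on all five. The change sits on no atom that gains or loses a bond, and next to none: two methylene carbons stand between the ring and S4. What does this change do to the barrier, and does it reach the bonds at the reacting atoms?

Unless the sentence names something else, read every energy as electronic energy at ωB97M-V/def2-TZVP on geometries from B3LYP-D3(BJ)/def2-SVP in the gas phase and every barrier as measured from the separated molecules. In the calculation, going from the 3,5-difluorophenyl member to the pentafluorophenyl member lowers the barrier in electronic energy above the separated molecules at ωB97M-V/def2-TZVP//B3LYP-D3(BJ)/def2-SVP in the gas phase by 1.9 kcal/mol, from -3.4 kcal/mol to -5.3 kcal/mol.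

For the transition states, bond orders are Wiberg bond orders in the IAO basis, at B3LYP-D3(BJ)/def2-SVP. The chain leads from the ring to S4. The bond to ask about next is C5-S4: how long is it in each member? C5-S4 at the transition state of the pentafluorophenyl member, 2.65 Å, is shorter than that bond at the transition state of the 3,5-difluorophenyl member, 2.69 Å.

S4 also carries H4, so the hydrogen transfer is the next question: how far have O7-H4 and S4-H4 come? The optimised pentafluorophenyl structure has C5-S4 at 2.65 Å and O7-H4 at 1.49 Å and S4-H4 at 1.48 Å at the transition state of the pentafluorophenyl member, and at the transition state of the pentafluorophenyl member, O7-H4 and S4-H4 are about equally far along. The 3,5-difluorophenyl structure has C5-S4 at 2.69 Å and O7-H4 at 1.49 Å and S4-H4 at 1.49 Å at the transition state of the 3,5-difluorophenyl member, and at the transition state of the 3,5-difluorophenyl member, O7-H4 and S4-H4 are about equally far along. Across the pair, the two members are about the same in the O7-H4 distance, the S4-H4 distance, the share of its change in bond order that C5-S4 has made, the share of its change in bond order that O7-H4 has made and the share of its change in bond order that S4-H4 has made, all at the transition state.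

Where on the path do these saddle points stand? The transition state is early in both members. And where does the step end? For the products, the reaction energy in electronic energy between the separate, relaxed molecules of the two sides at ωB97M-V/def2-TZVP//B3LYP-D3(BJ)/def2-SVP in the gas phase for the 3,5-difluorophenyl member, -43.8 kcal/mol, and that for the pentafluorophenyl member, -43.7 kcal/mol, are about the same. Finally, the barrier in electronic energy above the separated molecules at B3LYP-D3(BJ)/def2-SVP in the gas phase for the pentafluorophenyl member, -11.5 kcal/mol, is lower than that for the 3,5-difluorophenyl member, -9.0 kcal/mol.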